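`CC(=O)[C:2]#[N+:3][O-:4].CC/[CH:8]=[N:9]/C`

Let us begin with the ring of five atoms where everything happens: C2, N3, O4, C8 and N9. We write the step on the board: `CC(=O)[C:2]#[N+:3][O-:4].CC/[CH:8]=[N:9]/C>>CC[C@H:8]1[O:4][N:3]=[C:2](C(C)=O)[N:9]1C`. As drawn, from left to right, this step is a 1,3-dipolar cycloaddition of a nitrile oxide to an imine. Partner A is `CC(=O)[C:2]#[N+:3][O-:4]`, which bears C2, N3 and O4, and partner B is `CC/[CH:8]=[N:9]/C`, which bears C8 and N9.

Now we read the two sides against each other. Two bonds form, C2-N9 and O4-C8. The bond N9-C8 drops to a single bond, and C2-N3, drawn triple on the left, stands double on the right. N3-O4 is drawn single on both sides. Around the ring, C2 carries the acetyl group, C8 carries an ethyl group and a hydrogen, and N9 carries a methyl group. O4 bears a formal negative charge and N3 a formal positive one. That leaves us three questions for the board. Do the two new bonds grow in step, or does one of them run ahead? Which partner gives electrons to the other? And where between the two ends of the path does the saddle point lie?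

Let us take the geometry first and stand at the saddle point. The optimised structure has lengths of 2.01 Å for C2-N9 and 2.58 Å for O4-C8 at the transition state. For comparison, the finished ring has C2-N9 at 1.40 Å at the product end of the path and O4-C8 at 1.44 Å.

What is moving there? We find a single imaginary frequency of 356i cm-1. C2-N9 makes up 82% of the stretching of the two forming bonds in the imaginary mode, and O4-C8 makes up 18% of the stretching of the two forming bonds in the imaginary mode.

Next we want to know how far each bond has come. The bond orders are of Wiberg's kind, in the IAO basis and the charges are IAO charges, at B3LYP-D3(BJ)/def2-SVP. The bond order of C2-N9 at the transition state, 0.34, is larger than that of O4-C8, 0.12. Put on a common scale, C2-N9 stands at 32% of its change in bond order at the transition state, and O4-C8 stands at 13% of its change in bond order. At the transition state, O4-C8 is less advanced than C2-N9. Along the path C2-N9 changes before O4-C8. Does the path pause anywhere between the two bond formations? The path runs in two stages through a single transition state, with no minimum between them.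

And the bonds that were there from the start? At this geometry the ring holds a C2-N3 bond order of 2.00 at the transition state, an N9-C8 bond order of 1.74 and an N3-O4 bond order of 1.43. Where does that place the saddle point? The two forming bonds have made 22% of their change in bond order on average, and this is an early transition state.

Now the flow of electrons. Partner B has given up 0.15 e of charge at the transition state, and partner A has taken up 0.15 e of charge at the transition state. On N9 the calculation has -0.29 e on N9 at the reactant end of the path and -0.22 e on N9 at the transition state. Turning to the frontier orbitals, the gap from the HOMO of partner A to the LUMO of partner B at B3LYP-D3(BJ)/def2-SVP, 7.7 eV, is larger than the gap from the HOMO of partner B to the LUMO of partner A at B3LYP-D3(BJ)/def2-SVP, 4.4 eV.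

That leaves the height of the climb and the end of the step. Unless something else is named, barriers are counted from the complex of the two partners and given in electronic energy, in the gas phase, at ωB97M-V/def2-TZVP//B3LYP-D3(BJ)/def2-SVP. The calculation gives a 15.5 kcal/mol barrier at ωB97M-V/def2-TZVP//B3LYP-D3(BJ)/def2-SVP in the gas phase, in electronic energy, above the complex of the two partners. Where does the step end? The computed path closes with a -35.9 kcal/mol reaction energy at ωB97M-V/def2-TZVP//B3LYP-D3(BJ)/def2-SVP in the gas phase, in electronic energy, between the minima at the two ends of the path.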